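`C[CH:9]([C:3](N)=O)[NH:1][NH:5]O`

The forecaster's first thought, we can say, was that the hydrogen on N5 would have to be handed to the carbonyl carbon C3 inside a small ring of reacting atoms. Let us put the structures on the board so that we all see what it saw. The reactant is `C[CH:9]([C:3](N)=O)[NH:1][NH:5]O`. The products are `C[CH-:9]/[NH+:1]=[N:5]/O` and `N[CH:3]=O`. As drawn, C9 carries a methyl group, the amide carbon C3 and N1. N1 is bonded to N5, and N5 bears a hydroxy group and H5. Between the two sides C9-C3 breaks, N5-H5 breaks and C3-H5 forms. In the first product C9 is drawn with a negative formal charge and N1 with a positive one, and N5-N1 rises to a double bond.

Now the reasoning toward the barrier. The forecaster judged the charge-separated product to be a costly species to make from a saturated reactant. It reasoned that the amide product would not pay for the lost carbon-carbon bond and the separated charges. The barrier was expected to stand well above that cost. The forecaster thought that delivering a hydrogen to an acyl carbon within such a small ring should be awkward. It reasoned further that the acyl fragment would have to leave with acyl-anion or acyl-radical character before taking up H5.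

On the geometry, the forecaster expected a transition state that looks like the products, given the energetic cost it assumed. The forecaster pictured C9-C3 as largely broken, because the amide fragment would have to swing from C9 toward H5. For N5-H5 it expected an appreciable stretch short of full cleavage. The forecaster argued that the hydroxy group and the developing positive charge on N1 should make that hydrogen acidic. The methyl group on C9 was thought to help the developing product only slightly. The forecaster concluded that the transition state would be late.

The saddle point and the energies are the RGD1 data set's: electronic energies at B3LYP-D3/TZVP in the gas phase, each side as the set optimised it, each molecule on its own. The set assigned the saddle point to this reaction with a trained classifier and reports no path followed from it at a DFT level. Bond orders (Wiberg, IAO basis) and IAO charges are ours, at B3LYP-D3(BJ)/def2-SVP on the set's geometries.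

We take the heavy-atom bond as our opening question, and the optimised saddle point has C9-C3 measuring 2.09 Å at the transition state. For that distance, the forecast of 2.30 Å for C9-C3 came out 0.21 Å too long. Next to it we write the bond from nitrogen to hydrogen, and the same structure shows N5-H5 measuring 1.38 Å. The forecast of 1.30 Å for N5-H5 came out 0.08 Å too short, which counts as a hit. The new bond to carbon completes the ring of five reacting atoms, with C3-H5 measuring 1.33 Å.

How far has each bond changed at this one picture? In bond orders we find a C9-C3 bond order of 0.39 and an N5-H5 bond order of 0.41, and beside them a C3-H5 bond order of 0.49. The two nitrogen-containing bonds of the skeleton come with a C9-N1 bond order of 1.26 and an N5-N1 bond order of 1.15. Expressed as shares: C9-C3 has made 58% of its change in bond order, and N5-H5 has made 54% of its change in bond order. For the forming bond, C3-H5 has made 55% of its change in bond order. Across the set, the three forming and breaking bonds have made 56% of their change in bond order on average. As to where this places the saddle point between the two sides: the blind forecast that the transition state would be late does not hold: the saddle point is central.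

That leaves the energies, which we write at the bottom of the board. The two sides differ by a reaction energy of 38.3 kcal/mol. For the back reaction the calculation gives a reverse barrier above the separate products that comes to 21.3 kcal/mol. In the forward direction the computed climb comes out as a barrier of 59.5 kcal/mol above the reactant. The blind forecast of 80.0 kcal/mol for the barrier came out 20.5 kcal/mol too high.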